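As drawn in `C/[CH:3]=[N:1]\[C:9](N)(O)[NH:4]C>>C[CH:3](/[N:1]=[C:9](\N)O)[NH:4]C`, C3 carries a methyl group and a hydrogen, and C9 carries an amino group, a hydroxyl group and the methylamino nitrogen N4. In this step, as in every member of its class, a carbon-nitrogen bond forms, a carbon-nitrogen bond breaks, a carbon-nitrogen single bond becomes a double bond and a carbon-nitrogen double bond becomes a single bond; the members are steps that start from one molecule, all from a public data set and recomputed here. In the steps of one class the same bonds change and the same ones share an atom; the members have at most 10 non-hydrogen atoms. The reactant is an open-chain imine with its double bond between C3 and N1. N1 bears no hydrogen and links C3 to C9, a carbon whose four neighbours are all heteroatoms: N1, N4, the amino nitrogen and the hydroxyl oxygen. Reactant and product are isomers, related by a shift of the methylamino group from C9 to C3 across N1. The new bond N4-C3 forms and C9-N4 breaks, while C3-N1 drops to a single bond and C9-N1 rises to a double bond. At the saddle point N4, C3, N1 and C9 form a ring of four atoms. In the product C3 is a saturated carbon bearing the methyl group, a hydrogen, N1 and the methylamino group, and C9 has three neighbours: the amino nitrogen, the hydroxyl oxygen and the doubly bound N1. On geometries from B3LYP-D3(BJ)/def2-SVP throughout: electronic energies in the gas phase, with barriers from the minimum at the reactant end of the path. 47.0 kcal/mol at M06-2X/def2-TZVP, 45.6 kcal/mol at ωB97M-V/def2-TZVP: this step's barrier moves by -1.4 kcal/mol between the two. For that change the class's median is -1.6 kcal/mol over 116 steps computed alike; eight of ten lie between -2.4 kcal/mol and -0.6 kcal/mol; this step lies inside that span. For a next step computed alike expect the barrier at ωB97M-V/def2-TZVP within 1.0 kcal/mol of its barrier at M06-2X/def2-TZVP plus the class's median: it held in eight of ten or more of these steps. Left as it stands, this step's 47.0 kcal/mol at M06-2X/def2-TZVP lies 1.4 kcal/mol from its barrier at ωB97M-V/def2-TZVP; once the median is added the distance is 0.2 kcal/mol (the sum: 45.4 kcal/mol): within the allowance. This step is itself among the 116 steps counted.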